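Start where the forecaster started. It could see the structures and the bonds that change, and it could see no number from the calculation. You get the same view: `O=[C:6]1[C@@H:7]2C[C@@H](c3c(F)c(F)c(F)c(F)c3F)[C@@H:5]([CH:3]=[CH:8]2)[O:4]1>>O=[C:6]=[O:4].Fc1c(F)c(F)c([C@@H]2C[CH:7]=[CH:8][CH:3]=[CH:5]2)c(F)c1F`. The step drawn here, read from left to right, is a retro-Diels-Alder loss of carbon dioxide from the bicyclic adduct of a 2-pyrone and an alkene.

What can you read off that drawing? The reactant is a bicycle with C5 and C7 as its bridgeheads, and three bridges of two atoms each join them. One bridge is the lactone unit, O4 and C6, with C6 as the carbonyl carbon. The second bridge is the double bond between C3 and C8. The third is a saturated pair of carbons, and the one next to C5 carries the pentafluorophenyl group. Which bonds have to go? Two bonds break, C7-C6 and C5-O4, and the lactone bridge leaves as carbon dioxide, in which O4-C6 rises to a double bond. In the ring that stays, C8-C3 drops to a single bond, while C7-C8 and C3-C5 rise to double bonds. That ring is a cyclohexadiene.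

Now put yourself in the forecaster's place. The forecaster reasoned that the driving force should be large, with very stable carbon dioxide and a conjugated diene as the gains. The forecaster reasoned that so strongly exothermic a step should reach an early transition state. It expected both breaking bonds to be stretched only part of the way at that point. The forecaster guessed a figure for the barrier and a length for each of the two bonds.

How high is the climb? The level is ωB97M-V/def2-TZVP//B3LYP-D3(BJ)/def2-SVP in the gas phase and the energies are given in enthalpy, unless something else is named; a barrier is counted from the reactant at its lowest located minimum. Set the two sides against each other and you get a -6.3 kcal/mol reaction energy in enthalpy between the separate, relaxed molecules of the two sides at ωB97M-V/def2-TZVP//B3LYP-D3(BJ)/def2-SVP in the gas phase. For the step itself, the calculation gives a 36.3 kcal/mol barrier in enthalpy above the reactant at its lowest located minimum at ωB97M-V/def2-TZVP//B3LYP-D3(BJ)/def2-SVP in the gas phase. The blind forecast of 30.0 kcal/mol for the barrier in enthalpy above the reactant at its lowest located minimum at ωB97M-V/def2-TZVP//B3LYP-D3(BJ)/def2-SVP in the gas phase was 6.3 kcal/mol too low.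

Next, the carbon-carbon bond. You begin with C7-C6 measuring 1.53 Å at the reactant end of the path, and the optimised structure has C7-C6 measuring 1.77 Å at the transition state. The forecast of 2.10 Å for C7-C6 was 0.33 Å too long.

Turn to the carbon-oxygen bond. Here you begin with C5-O4 measuring 1.45 Å at the reactant end of the path, and the computed structure has C5-O4 measuring 2.19 Å at the transition state. The forecast of 2.05 Å for C5-O4 was 0.14 Å too short, which counts as a hit.

Lengths are one measure, and what is the other? By bond order is meant the Wiberg bond order in the IAO basis, by charge the IAO charge, at B3LYP-D3(BJ)/def2-SVP. What of the bonds in the ring that stays? At this point you find C7-C8 with a bond order of 1.26 at the transition state, C3-C5 with a bond order of 1.45 and C8-C3 with a bond order of 1.44. In the departing unit you see O4-C6 with a bond order of 1.50.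

What do the charges do at the carbon-oxygen bond? The oxygen carries -0.34 e on O4 at the reactant end of the path and -0.45 e on O4 at the transition state. At the carbon end, the calculation has 0.08 e on C5 at the reactant end of the path and 0.05 e on C5 at the transition state.

And the course of the step? The path runs in one stage, and along the path C7-C6 lags behind C5-O4.

How far have the two breaking bonds come? The calculation has C7-C6 with a bond order of 0.61 at the transition state and C5-O4 with a bond order of 0.27. Put as progress, C7-C6 has made 35% of its change in bond order, and C5-O4 has made 70% of its change in bond order. On average the two breaking bonds stand at 53% of their change in bond order, with a synchronicity of 0.67 at the transition state. The blind forecast that the transition state would be early does not hold: this is a central transition state.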